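As drawn, the two reactants `C=[C:6]=[CH:5]/[N:4]=[CH:2]/N` and `C=[C:6]=[C:5](N)/[N:4]=[CH:2]/N` differ at C5 alone: one carries a hydrogen there, the other an amino group. Everything else is shared: a terminal methylene on C6, C6 doubly bonded to C5, C5 bonded to N4, N4 doubly bonded to C2, and an amino group on C2. The step joins the two ends of this chain. C2-C6 forms, C5-C6 drops to a single bond, C5-N4 rises to a double bond and C2-N4 drops to a single bond. The product as drawn holds a four-membered ring with an exocyclic methylene on C6. The varied group stands on a ring atom that takes on no new neighbour, while both of its bonds within the chain change order.

From the structures alone one would expect the amino group on C5 to act as a donor into the C5-C6 pi bond of the reactant. The forecaster reasoned that this donation would shift toward the developing C5-N4 double bond as the ring closed. It judged that donation into a carbon-nitrogen double bond would stabilise more than donation into a carbon-carbon one. The forecaster concluded that the amino member should have the lower barrier. The forecaster guessed a size for the gap between the two barriers as well.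

Energies are given in electronic energy at ωB97M-V/def2-TZVP//B3LYP-D3(BJ)/def2-SVP in the gas phase, unless something else is named, and a barrier is counted from the minimum at the reactant end of the path. The blind forecast that the amino member would have the lower barrier holds: the barrier in electronic energy above the minimum at the reactant end of the path at ωB97M-V/def2-TZVP//B3LYP-D3(BJ)/def2-SVP in the gas phase for the amino member, 20.5 kcal/mol, is lower than that for the hydrogen member, 30.7 kcal/mol. As to the size of the gap, the blind forecast of 2.5 kcal/mol for the gap by which the amino member would lie below the other, both barriers taken in electronic energy above the minimum at the reactant end of the path at ωB97M-V/def2-TZVP//B3LYP-D3(BJ)/def2-SVP in the gas phase, came out 7.7 kcal/mol too small. In the calculation, the barrier in electronic energy above the minimum at the reactant end of the path at ωB97M-V/def2-TZVP//B3LYP-D3(BJ)/def2-SVP in the gas phase of the amino member lies 10.2 kcal/mol below that of the hydrogen member.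

Now the two transition states. The bond orders are of Wiberg's kind, in the IAO basis and the charges are IAO charges, at B3LYP-D3(BJ)/def2-SVP. The transition state is central in both members. The only bond that forms is C2-C6, and it starts at C6, the neighbour of C5. C2-C6 at the transition state of the hydrogen member, 2.07 Å, is shorter than that bond at the transition state of the amino member, 2.14 Å. One end of the new bond shows a charge of 0.13 e on C2 at the transition state of the hydrogen member, against a charge of 0.15 e on C2 at the transition state of the amino member. At the other end, the charge on C6 at the transition state of the hydrogen member, -0.14 e, is more positive than that at the transition state of the amino member, -0.22 e. Where the step ends, the reaction energy in electronic energy between the minima at the two ends of the path at ωB97M-V/def2-TZVP//B3LYP-D3(BJ)/def2-SVP in the gas phase for the amino member, -5.9 kcal/mol, is lower than that for the hydrogen member, 4.9 kcal/mol.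

The method behind the geometries comes to a 31.3 kcal/mol barrier in electronic energy above the minimum at the reactant end of the path at B3LYP-D3(BJ)/def2-SVP in the gas phase for the hydrogen member. Beside it stands a 20.4 kcal/mol barrier in electronic energy above the minimum at the reactant end of the path at B3LYP-D3(BJ)/def2-SVP in the gas phase for the amino member.

Does the charge on C6 at the transition state go along with the barrier in this pair?

In this pair the lower barrier in electronic energy above the minimum at the reactant end of the path at ωB97M-V/def2-TZVP//B3LYP-D3(BJ)/def2-SVP in the gas phase goes with the more negative charge on C6 at the transition state.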